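`[NH:7]=[NH:5].COC(=O)CC[C:2]#[CH:8]`

H7-C8 forms, H5-C2 forms, H7-N7 breaks, N5-H5 breaks. In the same step, N7-N5 rises to a triple bond and C8-C2 drops to a double bond. That makes two bonds formed and two broken, and both hydrogens move from one molecule to the other.

The molecule giving up the hydrogens is diimide, `[NH:7]=[NH:5]`: two nitrogens joined by a double bond, with H7 on N7 and H5 on N5. Each nitrogen carries one hydrogen and nothing else, so there are no substituents to track on this side.

The other molecule is `COC(=O)CC[C:2]#[CH:8]`, a terminal alkyne with a methyl ester at the other end of its chain. C8 is the terminal alkyne carbon and already has one hydrogen of its own. C2 is the internal alkyne carbon, and it carries the chain. From C2, the chain runs through two methylene groups to the carbonyl carbon of the ester group, which also bears the methoxy group. So C2 has a methylene group right next to it, and the ester group is separated from C2 by both methylene groups. Neither molecule contains a ring.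

Where everything ends up: the alkene `COC(=O)CC[CH:2]=[CH2:8]` is the main product. H7 lands on C8, which becomes a methylene end with two hydrogens. H5 lands on C2, which then holds that one hydrogen plus the chain. The two former alkyne carbons stay joined, now by a double bond at the end of the chain. The two methylene groups and the ester group come through in the same positions, with their bonds untouched. The second product is dinitrogen, `[N:7]#[N:5]`: N7 and N5 joined by a triple bond, with no hydrogen left on either atom.

As drawn, this reaction is a diimide reduction of an alkyne; a card of that class is counted over 43 such reactions that we have computed ourselves, each with a path that joins its two ends; all of them pair diimide in its cis form with ethyne or another terminal alkyne; this reaction, of which the same holds, is not among them. Energies are electronic energies at ωB97M-V/def2-TZVP//B3LYP-D3(BJ)/def2-SVP in the gas phase; a barrier counts from the separated molecules. Eight of ten barriers of the card lie between 2.1 kcal/mol and 3.9 kcal/mol; the median, 3.4 kcal/mol, is the estimate for this reaction. As an estimate for a member left out, the median of the others has a mean absolute error of 0.6 kcal/mol; for 95% of the members it lies within two kcal/mol. Calculated, this reaction's barrier is 3.7 kcal/mol. This barrier lies inside the span in which eight of ten of the card's barriers lie. The estimate missed by 0.3 kcal/mol, too low; that is about as large as the card's mean error of 0.6 kcal/mol. At the saddle point, for H7-C8 the card's middle eight tenths run from 1.67 Å to 1.75 Å; the median of all, 1.72 Å, is the estimate; the calculated length, 1.72 Å, lies 0.00 Å from it; for H5-C2 the card's middle eight tenths run from 1.72 Å to 1.78 Å; the median of all, 1.75 Å, is the estimate; the calculated length, 1.73 Å, lies 0.02 Å from it; for H7-N7 the card's middle eight tenths run from 1.11 Å to 1.13 Å; the median of all, 1.11 Å, is the estimate; the calculated length, 1.11 Å, lies 0.00 Å from it; for N5-H5 the card's middle eight tenths run from 1.10 Å to 1.11 Å; the median of all, 1.11 Å, is the estimate; the calculated length, 1.11 Å, lies 0.00 Å from it. Estimate and calculation alike have the two forming bonds equally long to within 0.03 Å. Judged by how far the bond changes have come, the transition state is early.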